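The ring in which the bonds change holds six atoms at the saddle point of this step, `[CH:5]#[CH:2].C[C:4](=[CH2:1])[NH:9]N>>C[C:4]#[CH:1].N[NH:9][CH:5]=[CH2:2]`. Walk round it: C1, H1, C2, C5, N9, C4, and back to C1. What can be read off the drawing alone? Two bonds form, H1-C2 and N9-C5, and two break, C1-H1 and N9-C4. So H1 passes from one carbon to another, and N9, with its second nitrogen, passes from C4 to C5. C4-C1 is drawn double on the left and triple on the right; C2-C5 is drawn triple on the left and double on the right.

The drawing stops there. What still has to be known? How high does the saddle point stand above the separated molecules, what separates the two sides of the reaction, and how much does each number depend on the level that delivers it?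

Any answer needs a level, and the geometries need one too. The saddle point and the minima on both sides were optimised at B3LYP-D3(BJ)/def2-SVP, and each further level is a single point on those geometries. What follows is electronic energy at B3LYP-D3(BJ)/def2-SVP in the gas phase wherever nothing else is named, with each barrier counted from the separated molecules. What does the geometry's own level give? The step carries a 76.6 kcal/mol barrier in electronic energy above the separated molecules at B3LYP-D3(BJ)/def2-SVP in the gas phase. For the two sides, the calculation finds a reaction energy in electronic energy between the separate, relaxed molecules of the two sides at B3LYP-D3(BJ)/def2-SVP in the gas phase that comes to -3.3 kcal/mol.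

Does one level deserve trust on its own say-so? A sceptic asks the others, one by one. Take B3LYP/def2-SVP. The step now carries an 82.2 kcal/mol barrier in electronic energy above the separated molecules at B3LYP/def2-SVP//B3LYP-D3(BJ)/def2-SVP in the gas phase. Its two sides are separated by a reaction energy in electronic energy between the separate, relaxed molecules of the two sides at B3LYP/def2-SVP//B3LYP-D3(BJ)/def2-SVP in the gas phase that comes to -4.4 kcal/mol. What is the gap between the two barriers? Set against B3LYP-D3(BJ)/def2-SVP, B3LYP/def2-SVP//B3LYP-D3(BJ)/def2-SVP raises the barrier, counted from the separated molecules, by 5.6 kcal/mol, both in electronic energy in the gas phase.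

Next stands M06-2X/def2-TZVP, with another functional and another basis set. Here the step carries an 86.0 kcal/mol barrier in electronic energy above the separated molecules at M06-2X/def2-TZVP//B3LYP-D3(BJ)/def2-SVP in the gas phase. Between its two sides lies a reaction energy in electronic energy between the separate, relaxed molecules of the two sides at M06-2X/def2-TZVP//B3LYP-D3(BJ)/def2-SVP in the gas phase that comes to -2.4 kcal/mol. And the gap? Set against B3LYP-D3(BJ)/def2-SVP, M06-2X/def2-TZVP//B3LYP-D3(BJ)/def2-SVP raises the barrier, counted from the separated molecules, by 9.4 kcal/mol, both in electronic energy in the gas phase.

One level remains to be asked. The step carries an 85.7 kcal/mol barrier in electronic energy above the separated molecules at ωB97M-V/def2-TZVP//B3LYP-D3(BJ)/def2-SVP in the gas phase. Its two sides are separated by a reaction energy in electronic energy between the separate, relaxed molecules of the two sides at ωB97M-V/def2-TZVP//B3LYP-D3(BJ)/def2-SVP in the gas phase that comes to -1.8 kcal/mol. What gap remains to be stated? Set against B3LYP-D3(BJ)/def2-SVP, ωB97M-V/def2-TZVP//B3LYP-D3(BJ)/def2-SVP raises the barrier, counted from the separated molecules, by 9.1 kcal/mol, both in electronic energy in the gas phase.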